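`O=[S:6]1(=O)[CH2:5][CH:8]=[CH:4][C@H:7]1c1ccc(Br)cc1`

How does swapping the 4-bromophenyl group on C7 for a phenoxy group change the loss of sulfur dioxide from this sulfone ring?

Let us begin with the drawings. The 4-bromophenyl member is `O=[S:6]1(=O)[CH2:5][CH:8]=[CH:4][C@H:7]1c1ccc(Br)cc1` and the phenoxy member is `O=[S:6]1(=O)[CH2:5][CH:8]=[CH:4][C@H:7]1Oc1ccccc1`. Both are five-membered sulfone rings with one carbon-carbon double bond. S6 is bonded to the methylene carbon C5 and to C7, and C7 carries the group that changes. The 4-bromophenyl member puts an aryl carbon on C7, and the phenoxy member puts an oxygen there. In the reaction C5-S6 and C7-S6 break and sulfur dioxide leaves. C5-C8 and C4-C7 rise to double bonds, while C8-C4 drops to a single bond. The varied group sits directly on C7, an atom that loses a bond.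

From the structures one would expect the question to be which group helps C7 more as it becomes a diene end. The forecaster reasoned that the 4-bromophenyl ring could conjugate with the forming diene at C7. The forecaster argued that the phenoxy oxygen would donate a lone pair into C7; it reasoned that this lone pair would be diluted by its own phenyl ring. The forecaster expected the 4-bromophenyl member to have the lower barrier and named a gap in its favour.

What follows is electronic energy at ωB97M-V/def2-TZVP on geometries from B3LYP-D3(BJ)/def2-SVP in the gas phase wherever nothing else is named, with each barrier counted from the reactant at its lowest located minimum. The blind forecast that the 4-bromophenyl member would have the lower barrier does not hold: the barrier in electronic energy above the reactant at its lowest located minimum at ωB97M-V/def2-TZVP//B3LYP-D3(BJ)/def2-SVP in the gas phase for the phenoxy member, 26.3 kcal/mol, is lower than that for the 4-bromophenyl member, 29.4 kcal/mol. On the size of the gap, the blind forecast of 2.0 kcal/mol for the gap by which the 4-bromophenyl member would lie below the other, both barriers taken in electronic energy above the reactant at its lowest located minimum at ωB97M-V/def2-TZVP//B3LYP-D3(BJ)/def2-SVP in the gas phase, came out 5.1 kcal/mol too large. The barrier in electronic energy above the reactant at its lowest located minimum at ωB97M-V/def2-TZVP//B3LYP-D3(BJ)/def2-SVP in the gas phase of the phenoxy member lies 3.1 kcal/mol below that of the 4-bromophenyl member.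

Now to the transition states. Charges are IAO charges and bond orders are Wiberg bond orders in the IAO basis, at B3LYP-D3(BJ)/def2-SVP. The transition state is central in both members. The bond to ask about now is C7-S6, the one at the carbon that carries the group. C7-S6 at the transition state of the phenoxy member, 2.49 Å, is longer than that bond at the transition state of the 4-bromophenyl member, 2.42 Å. The other bond to sulfur comes next. C5-S6 at the transition state of the 4-bromophenyl member, 2.21 Å, is longer than that bond at the transition state of the phenoxy member, 2.07 Å. Within one member, the two bonds can be set against each other: C5-S6 at the transition state of the 4-bromophenyl member, 2.21 Å, is shorter than C7-S6, 2.42 Å. Then the phenoxy member: C7-S6 at the transition state of the phenoxy member, 2.49 Å, is longer than C5-S6, 2.07 Å. There, C7-S6 is further along than C5-S6 at the transition state of the phenoxy member.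

What about the charges on the reacting atoms? On the carbon that carries the group, the charge on C7 at the transition state of the phenoxy member, 0.05 e, is more positive than that at the transition state of the 4-bromophenyl member, -0.16 e. At the methylene end, the charge on C5 at the transition state of the phenoxy member, -0.39 e, is more negative than that at the transition state of the 4-bromophenyl member, -0.35 e. For the sulfur, the charge on S6 at the transition state of the 4-bromophenyl member, 1.52 e, and that at the transition state of the phenoxy member, 1.50 e, are about the same.

Where does the step end? The reaction energy in electronic energy between the separate, relaxed molecules of the two sides at ωB97M-V/def2-TZVP//B3LYP-D3(BJ)/def2-SVP in the gas phase for the phenoxy member, 12.0 kcal/mol, is lower than that for the 4-bromophenyl member, 13.6 kcal/mol.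

Does the C7-S6 distance at the transition state go along with the barrier in this pair?

In this pair the lower barrier in electronic energy above the reactant at its lowest located minimum at ωB97M-V/def2-TZVP//B3LYP-D3(BJ)/def2-SVP in the gas phase goes with the longer C7-S6 distance at the transition state.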